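`C[N:5]=[C:3]=Nc1c(F)c(F)c(F)c(F)c1F.[O:6]=[CH:4][OH:1]`

Two bonds have to be made, N5-H1 and C3-O6, and one has to be broken, O1-H1, in `C[N:5]=[C:3]=Nc1c(F)c(F)c(F)c(F)c1F.[O:6]=[CH:4][OH:1]>>C[NH:5]/[C:3](=N/c1c(F)c(F)c(F)c(F)c1F)[O:6][CH:4]=[O:1]`.

As drawn, from left to right, this step is an addition of a carboxylic acid to a carbodiimide over a ring of six, giving the O-acylisourea.

What are the two molecules? The carbodiimide has C3 at its centre, with a double bond to N5 and a double bond to a second nitrogen. N5 carries a methyl group, and the second nitrogen carries a pentafluorophenyl group. The acid is formic acid: C4 bears one hydrogen, a double bond to O6 and a single bond to O1, and O1 bears H1.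

Which atoms meet? O6, the carbonyl oxygen of the acid, bonds to C3. H1, on the hydroxyl oxygen O1, passes to N5.

What becomes of the double bonds at the reacting atoms? N5-C3 drops to a single bond. O6-C4 drops to a single bond, and C4-O1 rises to a double bond. The two oxygens of the acid trade roles: O1 ends as the carbonyl oxygen, and O6 ends as the link between C4 and C3.

What stands at each reacting atom in the product? C3 has three neighbours: N5, O6 and the nitrogen with the pentafluorophenyl group, to which it has a double bond. N5 bears the methyl group, the former H1 and C3. C4, with its hydrogen and O1, is a formyl group on O6. No atom carries a formal charge in either reactant or in the product as drawn.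

The zero of every barrier is the separated molecules; nothing was optimised in a solvent model: the gas-phase geometries are kept, and the energy in such a model is computed on them as they are; the barriers told here are electronic energies, all at B3LYP-D3(BJ)/def2-SVP.

For this step a barrier of 3.3 kcal/mol in the gas phase stands beside one of 7.2 kcal/mol in a conductor-like polarizable continuum model of acetonitrile; that makes a shift of +3.9 kcal/mol.

Across the 53 steps counted in this class, the median of the shifts is +4.2 kcal/mol, and +2.9 kcal/mol to +4.7 kcal/mol is the span of eight in ten; this step, itself counted, lies within that span.

Turning to a further step of this class, the class's rule gives that step's barrier in the conductor-like model of acetonitrile as the one in the gas phase plus 4.2 kcal/mol, the margin being 1.3 kcal/mol, the span's greatest distance from the median; the margin takes up the spread of the shift: how near a continuum model comes to a real solvent is another matter.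

Worked through for this step, 3.3 kcal/mol plus 4.2 kcal/mol equals 7.5 kcal/mol, while the conductor-like model of acetonitrile gives 7.2 kcal/mol, so that 0.3 kcal/mol lies between the two, inside the margin; the barrier in the gas phase, left as it is, lies 3.9 kcal/mol from the value computed in the conductor-like model of acetonitrile.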